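The forecaster could see the two reactants, the product, and which bonds change; it could see no energy, no distance and no bond order from the calculation. The reactants are the imine `[H]/[N:3]=[CH:6]/C(=C)C` and the ether `C[O:5][CH3:9]`, and the product is the single molecule `C=C(C)[CH:6]([NH:3][CH3:9])[O:5]C`. Read off the drawings, the ether adds across the carbon-nitrogen double bond. C9-N3 forms, O5-C6 forms, and C9-O5 breaks. C6-N3 drops to a single bond. The reacting atoms N3, C6, O5 and C9 make a ring of four atoms at the transition state. The hydrogen on N3 stays where it is, and the isopropenyl group stays on C6.

From these drawings the forecaster reasoned that moving a methyl group between two heteroatoms would be costly, since the methyl carbon should be partly bonded to both partners at once. It reasoned that the small ring would bend the angle at the methyl carbon away from the straight line that such a transfer would want. The forecaster judged the ether oxygen a poor leaving group and a weak nucleophile, and it thought the neutral imine nitrogen only a moderate nucleophile. The forecaster concluded that charge stabilisation would give the transition state scant help. It expected the isopropenyl group, conjugated with the double bond, to blunt the imine carbon somewhat and so to push the barrier up a touch. The forecaster thought the bonds traded should roughly balance, so that neither side would pull the transition state toward itself. It therefore expected a central transition state, and it expected the methyl carbon to sit about equally distant from oxygen and nitrogen with both contacts stretched.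

The energies are electronic energies at B3LYP-D3/TZVP in the gas phase, each side as the set optimised it, each molecule on its own: the energies and the saddle point come from the RGD1 data set, which assigned the saddle point to this reaction with a trained classifier and reports no path followed from it at a DFT level. Ours are the bond orders (Wiberg, IAO basis) and the IAO charges, at B3LYP-D3(BJ)/def2-SVP on the set's geometries.

The methyl carbon comes up for inspection at the saddle point, on its nitrogen side. The optimised structure has C9-N3 measuring 2.26 Å at the transition state. The forecast of 2.05 Å for C9-N3 came out 0.21 Å too short. On the oxygen side of the same carbon the geometry shows C9-O5 measuring 1.98 Å. For this breaking bond, the forecast of 2.05 Å for C9-O5 came out 0.07 Å too long, which counts as a hit. The remaining new contact of the ring is between the ether oxygen and the imine carbon, and O5-C6 at the transition state, 1.65 Å, is shorter than C9-O5, 1.98 Å.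

The bond orders say how much of each change is present in that one picture. For the methyl carbon and nitrogen, C9-N3 stands at 45% of its change in bond order at the transition state. For the other two, O5-C6 stands at 67% of its change in bond order, and C9-O5 stands at 56% of its change in bond order. The old double bond of the imine carries a C6-N3 bond order of 1.30. Across the ring, the three forming and breaking bonds have made 56% of their change in bond order on average. On where the saddle point sits between the two sides, the blind forecast that the transition state would be central holds: the saddle point is central.

Now the energies. Comparing product with reactants, the calculation finds a reaction energy of -14.4 kcal/mol. At this level, that is further downhill than the rough balance the forecaster expected from the bonds traded. For the way back there is a reverse barrier above the product that comes to 86.8 kcal/mol. In the forward direction the saddle point stands for a barrier of 72.3 kcal/mol above the separate reactants. The blind forecast of 52.0 kcal/mol for the barrier came out 20.3 kcal/mol too low.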